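`O=[C:11]1[O:6][C@@H:9]2[CH:10]=[CH:3][C@@:2]1(Cl)[CH:8]=[C:1]2Br>>O=[C:11]=[O:6].Cl[c:2]1[cH:3][cH:10][cH:9][c:1](Br)[cH:8]1`

`CC(C)(C)[C:1]1=[CH:8][C@:2]2(Cl)[C:11](=O)[O:6][C@H:9]1[CH:10]=[CH:3]2>>O=[C:11]=[O:6].CC(C)(C)[c:1]1[cH:9][cH:10][cH:3][c:2](Cl)[cH:8]1`

The two reactions shown share their class: either one, taken from left to right as drawn, is a retro-Diels-Alder loss of carbon dioxide from the bicyclic adduct of a 2-pyrone and an alkyne.

The single change between the two structures is the group on C1: a bromine atom in the bromo member, a tert-butyl group in the tert-butyl member. In each member the left-hand side is one bicyclic molecule with C2, which carries chlorine, and C9, which carries hydrogen, as its bridgeheads. Three bridges join these two atoms: C11 and O6, a lactone link with its carbonyl group on C11; C3 and C10, double-bonded to each other; and C8 and C1, also double-bonded to each other. The right-hand side holds two molecules: carbon dioxide, built on C11 and O6, and a benzene ring of C1, C8, C2, C3, C10 and C9. The bonds C2-C11 and C9-O6 are gone from the right-hand side, and no two atoms that stood apart on the left are bonded on the right. O6-C11 rises to a double bond. C3-C10 and C8-C1, double on the left, and C2-C3, C2-C8, C10-C9 and C9-C1, single on the left, are the six bonds of the benzene ring on the right. The changed group sits on C1, an atom of C8-C1 and C9-C1, and next to C9, the atom that loses O6. C8 stands between C1 and C2, the atom that loses C11. On the right-hand side the group stands meta to the chlorine.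

Both reaction energies are defined alike: the difference between the separate, relaxed molecules of the two sides, with the left-hand side subtracted; what is compared throughout is the electronic reaction energy at B3LYP-D3(BJ)/def2-SVP; in the solvent model no structure is relaxed again: reactants and products stand as optimised in the gas phase; which member has the lower, that is the more negative, reaction energy is said only for differences above 1.0 kcal/mol.

The reaction energies in the gas phase are -53.6 kcal/mol (the bromo member) and -49.1 kcal/mol (the tert-butyl member), so that the bromo member lies 4.5 kcal/mol lower.

In a conductor-like polarizable continuum model of acetonitrile, -50.7 kcal/mol is computed as the reaction energy of the bromo member, -45.7 kcal/mol as that of the tert-butyl member, so that the bromo member lies 5.0 kcal/mol lower.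

Subtracting the bromo member's reaction energy from the tert-butyl member's gives the energy of a formal exchange: the tert-butyl member's reaction forwards, the bromo member's backwards.

Putting the conductor-like model of acetonitrile in place of the gas phase shifts the bromo member's reaction energy by +2.9 kcal/mol and the tert-butyl member's by +3.4 kcal/mol; the difference between the two changes by 0.5 kcal/mol, from +4.5 kcal/mol to +5.0 kcal/mol.

The count for this class covers 326 pairs built from 245 reactions: the median sizes are 3.1 kcal/mol for the shift of a reaction energy and 0.3 kcal/mol for the change of a difference; in eight pairs out of ten the change stays at 0.5 kcal/mol or less; for the 247 pairs that can be ranked in the gas phase, the ranking in the conductor-like model of acetonitrile is the same in 234, reversed in none and too close to call in 13; that count includes this pair.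

Given a further pair from this class, no correction is applied: the difference in the gas phase is taken over in the conductor-like model of acetonitrile, and eight times out of ten that misses by 0.5 kcal/mol or less; the lower member stays the lower in 234 of 247 pairs that can be ranked; one reaction energy alone shifts by 3.1 kcal/mol in the median, at least double the 0.3 kcal/mol of a difference; agreement between the two settings is counted; the accuracy of the continuum model is a separate matter.

Carried over unchanged, this pair's difference would be off by 0.5 kcal/mol, within the 0.5 kcal/mol allowed; the bromo member stays the lower member, in the gas phase and in the conductor-like model of acetonitrile.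

How often such an estimate holds was counted on some computed cases of the class; for further cases it may hold less often.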